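In `[CH3:9][OH:1].C[C@H](c1ccc(Br)cc1)[CH:6]=[O:7]>>[CH2:9]=[O:1].C[C@H](c1ccc(Br)cc1)[CH2:6][OH:7]`, the bonds to be made are H9-C6 and H1-O7, and the bonds to be broken are H9-C9 and O1-H1. The step drawn here, read from left to right, is an uncatalysed transfer of two hydrogens from an alcohol to a carbonyl group. The alcohol is methanol: C9 bears three hydrogens, H9 among them, and a single bond to O1, and O1 bears H1. Its partner is an aldehyde. C6 bears one hydrogen, a double bond to O7 and a single bond to a neighbouring carbon. This neighbouring carbon is a stereocentre: it carries a methyl group, a hydrogen and a benzene ring, and the ring has a bromine para to that attachment. H9 is bonded to C9 on the left of the arrow and to C6 on the right; H1 is bonded to O1 on the left and to O7 on the right. C9-O1 rises to a double bond, and C6-O7 drops to a single bond. The hydrogen that C6 already carries, and the two hydrogens on C9 other than H9, stay on their carbons. The products are formaldehyde and a primary alcohol. In formaldehyde, C9 bears two hydrogens and O1 bears none; in the alcohol, C6 bears two hydrogens, the former H9 among them, and O7 bears the former H1. The stereocentre, the methyl group, the benzene ring and its bromine are drawn unchanged, with the same configuration on both sides of the arrow. All four molecules are neutral as drawn. Both barriers count from the separated molecules, at B3LYP-D3(BJ)/def2-SVP, with geometries and harmonic frequencies of that level, as ideal gases at 298.15 K and 1 atm each; in this class two molecules meet at the saddle point. Added here are the changes in zero-point energy and thermal enthalpy and the entropy term, which is minus the temperature times the change in entropy. This reaction's barrier: 21.1 kcal/mol in electronic energy, 31.5 kcal/mol in free energy; the correction is +10.4 kcal/mol. The entropy term alone comes to +13.8 kcal/mol: at the saddle point two molecules move as one unit, and free motion has turned into vibration. 91 reactions counted for the class: a median correction of +9.7 kcal/mol, four in five between +8.9 kcal/mol and +10.4 kcal/mol; here it lies at the upper end of that range. Among these reactions a correction of +9.7 kcal/mol brought the electronic barrier to the one in free energy, within a margin of 0.8 kcal/mol, in at least four cases in five. This reaction's own sum, 30.8 kcal/mol, misses the computed 31.5 kcal/mol by 0.7 kcal/mol: inside the margin. On the same geometries the more reliable ωB97M-V/def2-TZVP gives this step an electronic barrier of 30.5 kcal/mol.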